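If I keep the optimised structures and only change the level of theory, what becomes of the barrier of this step?

Let us begin with the bonds, reading them off `N[N:8]([CH:1]=O)[CH2:7]N>>N/[N:8]=[CH:7]\N.O=[CH2:1]`. C1-H7 forms, C7-H7 breaks, N8-C1 breaks, and C7-N8 rises to a double bond. So two bonds have to break and one has to form.

Now trace the atoms through the drawing. H7 starts on C7, which also carries an amino group and is joined to N8. C1 is the formyl carbon on N8, and N8 carries an amino group of its own. H7 ends on C1, which leaves with its oxygen as `[CH2:1]=O`, while C7 and N8 stay in `N/[CH:7]=[N:8]\N`. At the saddle point the reacting atoms C1, H7, C7 and N8 form a ring of four atoms.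

That saddle point and the minima on both sides of it were optimised at B3LYP-D3(BJ)/def2-SVP; every other level here is a single point on those geometries. Your question now splits into a few plain ones. How high is the barrier at the level of the geometry? What is the reaction energy there? What does each of the other levels give for these two numbers, and how large is the shift in the barrier?

What follows is electronic energy at B3LYP-D3(BJ)/def2-SVP in the gas phase wherever nothing else is named, with each barrier counted from the minimum at the reactant end of the path. For this step the calculation gives a barrier in electronic energy above the minimum at the reactant end of the path at B3LYP-D3(BJ)/def2-SVP in the gas phase that comes to 68.5 kcal/mol. Alongside it stands a reaction energy of 24.5 kcal/mol in electronic energy between the minima at the two ends of the path at B3LYP-D3(BJ)/def2-SVP in the gas phase.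

Now take the other levels, one functional after another. The first of them yields a barrier in electronic energy above the minimum at the reactant end of the path at M06-2X/def2-TZVP//B3LYP-D3(BJ)/def2-SVP in the gas phase that comes to 71.4 kcal/mol. Beside that barrier stands a reaction energy of 25.0 kcal/mol in electronic energy between the minima at the two ends of the path at M06-2X/def2-TZVP//B3LYP-D3(BJ)/def2-SVP in the gas phase. What is the shift against the level of the geometry? In electronic energy in the gas phase, the change from B3LYP-D3(BJ)/def2-SVP to M06-2X/def2-TZVP//B3LYP-D3(BJ)/def2-SVP raises the barrier, counted from the minimum at the reactant end of the path, by 2.9 kcal/mol.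

One level remains. Here the calculation arrives at a barrier in electronic energy above the minimum at the reactant end of the path at ωB97M-V/def2-TZVP//B3LYP-D3(BJ)/def2-SVP in the gas phase that comes to 70.6 kcal/mol. Next to this barrier comes a reaction energy of 24.4 kcal/mol in electronic energy between the minima at the two ends of the path at ωB97M-V/def2-TZVP//B3LYP-D3(BJ)/def2-SVP in the gas phase. And the shift for this one? In electronic energy in the gas phase, the change from B3LYP-D3(BJ)/def2-SVP to ωB97M-V/def2-TZVP//B3LYP-D3(BJ)/def2-SVP raises the barrier, counted from the minimum at the reactant end of the path, by 2.1 kcal/mol.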